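`CC[C:2](=[O:3])[C@:1](O)([O-:7])[C:5](F)(F)F`

Let's look at the left-hand structure on the board. C1 carries a hydroxyl group, the negatively charged oxygen O7 and the trifluoromethyl group, attached through C5. Its neighbour C2 carries an ethyl group and the carbonyl oxygen O3. Here is the whole change as drawn: `CC[C:2](=[O:3])[C@:1](O)([O-:7])[C:5](F)(F)F>>CC[C@@:2]([O-:3])([C:1](O)=[O:7])[C:5](F)(F)F`. As drawn, from left to right, this step is a 1,2-shift of a carbon group in the hydroxide adduct of an aliphatic 1,2-diketone, the migration step of the benzilic acid rearrangement. Reading the two sides against each other, we see C1-C5 break and C5-C2 form, so the trifluoromethyl group travels from C1 to C2. O7-C1 rises to a double bond, and C2-O3 drops to a single bond. On the right, C2 now carries the charged oxygen, and C1 has become a carboxylic acid carbon.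

One saddle point lies between these two ends. How high is it, and how many different numbers can we honestly write beside it? Which kind of energy do we choose, and where do we put the zero?

We need a convention for the board: the level is ωB97M-V/def2-TZVP//B3LYP-D3(BJ)/ma-def2-SVP (with p functions on hydrogen) in a conductor-like polarizable continuum model of water and the energies are given in electronic energy, unless something else is named; a barrier is counted from the reactant at its lowest located minimum; the geometries were optimised in that medium too. On that footing, our step has a barrier in electronic energy above the reactant at its lowest located minimum at ωB97M-V/def2-TZVP//B3LYP-D3(BJ)/ma-def2-SVP (with p functions on hydrogen) in a conductor-like polarizable continuum model of water that comes to 23.4 kcal/mol.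

Now we work through the kinds of energy one at a time. With zero-point energy included, we write a barrier in electronic energy with zero-point energy above the reactant at its lowest located minimum at ωB97M-V/def2-TZVP//B3LYP-D3(BJ)/ma-def2-SVP (with p functions on hydrogen) in a conductor-like polarizable continuum model of water that comes to 22.6 kcal/mol. The enthalpy column holds a barrier in enthalpy above the reactant at its lowest located minimum at ωB97M-V/def2-TZVP//B3LYP-D3(BJ)/ma-def2-SVP (with p functions on hydrogen) in a conductor-like polarizable continuum model of water that comes to 22.6 kcal/mol. Then comes free energy, where the calculation gives a barrier in free energy (harmonic, 1 atm) above the reactant at its lowest located minimum at ωB97M-V/def2-TZVP//B3LYP-D3(BJ)/ma-def2-SVP (with p functions on hydrogen) in a conductor-like polarizable continuum model of water that comes to 21.7 kcal/mol. We can also see this as a shift on the geometry level: going from electronic energy to free energy (harmonic, 1 atm) at B3LYP-D3(BJ)/ma-def2-SVP (with p functions on hydrogen) in a conductor-like polarizable continuum model of water lowers the barrier, counted from the reactant at its lowest located minimum, by 1.7 kcal/mol.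

The soft vibrations deserve a word of their own. The treatment of low modes after Grimme gives each vibration an entropy between that of a harmonic oscillator and that of a free rotor, closer to the rotor the softer the vibration, while zero-point energy and enthalpy stay harmonic. With that treatment, we have a barrier in free energy (low modes after Grimme, 1 atm) above the reactant at its lowest located minimum at ωB97M-V/def2-TZVP//B3LYP-D3(BJ)/ma-def2-SVP (with p functions on hydrogen) in a conductor-like polarizable continuum model of water that comes to 22.1 kcal/mol.

The standard state is the last item in this list. The harmonic column now reads a barrier in free energy (harmonic, 1 M) above the reactant at its lowest located minimum at ωB97M-V/def2-TZVP//B3LYP-D3(BJ)/ma-def2-SVP (with p functions on hydrogen) in a conductor-like polarizable continuum model of water that comes to 21.7 kcal/mol. Beside it we write a barrier in free energy (low modes after Grimme, 1 M) above the reactant at its lowest located minimum at ωB97M-V/def2-TZVP//B3LYP-D3(BJ)/ma-def2-SVP (with p functions on hydrogen) in a conductor-like polarizable continuum model of water that comes to 22.1 kcal/mol.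

Next, where does the count begin? The path has a minimum of its own at its reactant end, and that gives us a second starting point. From that minimum, we write a barrier in electronic energy above the minimum at the reactant end of the path at ωB97M-V/def2-TZVP//B3LYP-D3(BJ)/ma-def2-SVP (with p functions on hydrogen) in a conductor-like polarizable continuum model of water that comes to 19.4 kcal/mol.

Where does the step lead?

The step has a reaction energy of -8.9 kcal/mol in electronic energy between the minima at the two ends of the path at ωB97M-V/def2-TZVP//B3LYP-D3(BJ)/ma-def2-SVP (with p functions on hydrogen) in a conductor-like polarizable continuum model of water.

We also find a reaction energy of -8.1 kcal/mol in electronic energy between the minima at the two ends of the path at B3LYP-D3(BJ)/ma-def2-SVP (with p functions on hydrogen) in a conductor-like polarizable continuum model of water.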